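Notes to self on the fragmentation of `C/C(C#N)=C(\N)N(C)C`. What the forecaster could see: the drawn structures, the list of bonds that change, the method and the medium. What it could not see: any energy, any length, any bond order of the calculation.

The labelled reaction is `C/[C:3]([C:1]#N)=[C:6](\N)[N:7](C)C>>C[N:7](C)[C:1]#N.C[C:3]#[C:6]N`. Reading the drawing: C3 carries a methyl group and the cyano carbon C1. C6 carries an amino group and the dimethylamino nitrogen N7. In the step N7-C1 forms, C3-C1 breaks and N7-C6 breaks. The products are `C[N:7](C)[C:1]#N` and `C[C:3]#[C:6]N`. The reacting atoms N7, C1, C3 and C6 make a ring of four atoms at the transition state.

The forecaster reasoned that a four-membered arrangement is an unfavourable one for moving the nitrogen across while the cyano group leaves, and it expected the barrier to be pushed up by that. The forecaster thought that the lone pair on N7 and an electrophilic C1 should ease the attack. It reasoned that the amino group on C6 would push electron density toward C3 and should loosen the cyano carbon from C3. The forecaster judged the alkyne product to be costly relative to the starting enamine, so it expected the saddle point to lie toward the product side. The forecaster pictured the departing carbon as already pulled away from C3, and it pictured the new bond to nitrogen as fairly short by then.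

Now the calculation, geometry first. The new bond in the optimised saddle point has N7-C1 at 1.50 Å at the transition state, against N7-C1 at 1.34 Å at the product end of the path. On this distance, the blind forecast of 1.75 Å for N7-C1 at the transition state is 0.25 Å longer than the calculated value. The bond to the cyano carbon starts with C3-C1 at 1.42 Å at the reactant end of the path and the saddle point has C3-C1 at 1.57 Å at the transition state. The forecast of 2.05 Å for C3-C1 is 0.48 Å longer than the calculated value. The third bond goes from N7-C6 at 1.38 Å at the reactant end of the path to N7-C6 at 2.28 Å at the transition state. The saddle point carries a single imaginary frequency of 263i cm-1, and N7-C6 makes up 86% of the stretching of the three forming and breaking bonds in the imaginary mode.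

Next question: how far has each bond come? A convention to keep in mind: the bond orders are of Wiberg's kind, in the IAO basis and the charges are IAO charges, at B3LYP-D3(BJ)/def2-SVP. By that count, N7-C1 has made 71% of its change in bond order at the transition state, and C3-C1 has made 29% of its change in bond order. For the bond from nitrogen to C6, N7-C6 has made 79% of its change in bond order. On average the three forming and breaking bonds stand at 60% of their change in bond order. As to where the saddle point sits, the blind forecast that the transition state would be late does not hold: this is a central transition state. About the course of the path, the path runs in two stages through a single transition state, with no minimum between them; along the path N7-C6 changes before C3-C1.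

Last, the height. Convention for energies: unless something else is named, an energy here is an electronic energy at M06-2X/def2-TZVP on geometries from B3LYP-D3(BJ)/def2-SVP in the gas phase, and a barrier is counted from the minimum at the reactant end of the path. The products' side comes with a reaction energy in electronic energy between the minima at the two ends of the path at M06-2X/def2-TZVP//B3LYP-D3(BJ)/def2-SVP in the gas phase that comes to 45.8 kcal/mol. The climb to the saddle point comes out as a 93.1 kcal/mol barrier in electronic energy above the minimum at the reactant end of the path at M06-2X/def2-TZVP//B3LYP-D3(BJ)/def2-SVP in the gas phase. For that height, the blind forecast of 48.0 kcal/mol for the barrier in electronic energy above the minimum at the reactant end of the path at M06-2X/def2-TZVP//B3LYP-D3(BJ)/def2-SVP in the gas phase lies 45.1 kcal/mol under the calculated value.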